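`Fc1c(F)c(F)c([C@@H:5]2[CH:8]=[CH:4][S:1]2)c(F)c1F`

S1-C5 has to break in `Fc1c(F)c(F)c([C@@H:5]2[CH:8]=[CH:4][S:1]2)c(F)c1F>>Fc1c(F)c(F)c(/[CH:5]=[CH:8]/[CH:4]=[S:1])c(F)c1F`, and the bonds to be made are the new double bonds S1-C4 and C8-C5, each between atoms already joined.

The step drawn here, read from left to right, is a four-electron ring opening of a 2H-thiete.

What does the ring hold? It has four atoms, S1, C5, C8 and C4, in that order round the ring. S1 is its one sulfur, joined by single bonds to C4 and C5. C4 and C8 share the double bond of the ring, and C5 is its one saturated carbon.

What sits at these atoms? C5 is a stereocentre and carries one hydrogen and a pentafluorophenyl group, a benzene ring with fluorine on all five of its free positions, two of them flanking the carbon attached to C5. C8 and C4 each bear one hydrogen. S1 bears nothing beyond its two ring bonds.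

What has to happen to the other bonds once S1-C5 is cut? C4-C8 drops to a single bond, and its two carbons become the middle of a chain.

What is new in the product? It is an open chain with the thioaldehyde group at one end: S1 is now joined to C4 alone, by a double bond. C5 now bears the pentafluorophenyl group on the new double bond C8-C5, drawn trans, and its stereocentre is lost.

Electronic energies in the gas phase, barriers from the reactant at its lowest located minimum; both levels on geometries from B3LYP-D3(BJ)/def2-SVP.

From B3LYP/def2-SVP to B3LYP-D3(BJ)/def2-SVP this step's barrier goes from 15.2 kcal/mol to 15.9 kcal/mol: by +0.7 kcal/mol. Among the 106 steps of its class computed alike the median move is +0.2 kcal/mol; between -0.5 kcal/mol and +0.7 kcal/mol lie eight of ten: this step lies at the upper edge of that span. Little comes from the class's median move, +0.2 kcal/mol, so look to the allowance; for a next step computed alike, put the B3LYP-D3(BJ)/def2-SVP barrier at the B3LYP/def2-SVP barrier plus the class's median, allowance 0.7 kcal/mol: no fewer than eight of ten counted steps lay within the allowance. Taken as it is, this step's barrier at B3LYP/def2-SVP misses the one at B3LYP-D3(BJ)/def2-SVP by 0.7 kcal/mol; the class's median added gives a sum of 15.4 kcal/mol, 0.5 kcal/mol away: within the allowance. This step is one of the 106 steps counted. This step's barrier is better taken from ωB97M-V/def2-TZVP, which on the same geometries gives 23.5 kcal/mol.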